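`N#C[C:9]#[N+:6][O-:7].CCS(=O)(=O)[C:1]#[N:4]`

At the saddle point the reacting atoms form a ring of five, C9, N6, O7, C1 and N4, in the reaction `N#C[C:9]#[N+:6][O-:7].CCS(=O)(=O)[C:1]#[N:4]>>CCS(=O)(=O)[c:1]1[o:7][n:6][c:9](C#N)[n:4]1`. The step drawn here, read from left to right, is a 1,3-dipolar cycloaddition of a nitrile oxide to a cyano group.

In `N#C[C:9]#[N+:6][O-:7]`, C9 carries a cyano group and a triple bond to N6. N6 bears the positive formal charge and is joined to O7, which bears the negative one. In `CCS(=O)(=O)[C:1]#[N:4]`, C1 carries the ethylsulfonyl group and a triple bond to N4. Two bonds form, C9-N4 and O7-C1, and they close the ring of `CCS(=O)(=O)[c:1]1[n:4][c:9](C#N)[n:6][o:7]1`, with the ethylsulfonyl group on C1 and the cyano group on C9.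

The saddle point and the minima on both sides were optimised at B3LYP-D3(BJ)/def2-SVP, and every other level in this account is a single point on those geometries. How high is the barrier at each level? What energy separates the two sides of the reaction? How far does each number stand from the one at the geometry's own level? The setting, unless another is named: electronic energy, B3LYP-D3(BJ)/def2-SVP, the gas phase, with a barrier measured from the separated molecules.

The geometry's own level gives the step a barrier of 10.5 kcal/mol in electronic energy above the separated molecules at B3LYP-D3(BJ)/def2-SVP in the gas phase. The first single point yields a barrier of 14.4 kcal/mol in electronic energy above the separated molecules at B3LYP/6-31G(d)//B3LYP-D3(BJ)/def2-SVP in the gas phase. Next in the series comes a barrier of 13.8 kcal/mol in electronic energy above the separated molecules at M06-2X/6-31G(d)//B3LYP-D3(BJ)/def2-SVP in the gas phase. The same structures then yield a barrier of 17.2 kcal/mol in electronic energy above the separated molecules at M06-2X/def2-TZVP//B3LYP-D3(BJ)/def2-SVP in the gas phase. The step next meets a barrier of 14.2 kcal/mol in electronic energy above the separated molecules at ωB97X-D/def2-SVP//B3LYP-D3(BJ)/def2-SVP in the gas phase. The series of barriers closes with a barrier of 17.1 kcal/mol in electronic energy above the separated molecules at ωB97X-D/def2-TZVP//B3LYP-D3(BJ)/def2-SVP in the gas phase.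

Now the two ends of the reaction, in the same order of levels. The geometry's own level gives a reaction energy of -51.6 kcal/mol in electronic energy between the separate, relaxed molecules of the two sides at B3LYP-D3(BJ)/def2-SVP in the gas phase. The first single point yields a reaction energy of -50.3 kcal/mol in electronic energy between the separate, relaxed molecules of the two sides at B3LYP/6-31G(d)//B3LYP-D3(BJ)/def2-SVP in the gas phase. Next stands a reaction energy of -61.9 kcal/mol in electronic energy between the separate, relaxed molecules of the two sides at M06-2X/6-31G(d)//B3LYP-D3(BJ)/def2-SVP in the gas phase. The series continues with a reaction energy of -55.2 kcal/mol in electronic energy between the separate, relaxed molecules of the two sides at M06-2X/def2-TZVP//B3LYP-D3(BJ)/def2-SVP in the gas phase. The next entry is a reaction energy of -59.5 kcal/mol in electronic energy between the separate, relaxed molecules of the two sides at ωB97X-D/def2-SVP//B3LYP-D3(BJ)/def2-SVP in the gas phase. The series of reaction energies closes with a reaction energy of -55.1 kcal/mol in electronic energy between the separate, relaxed molecules of the two sides at ωB97X-D/def2-TZVP//B3LYP-D3(BJ)/def2-SVP in the gas phase.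

There remains the distance of each barrier from the one at the geometry's own level. For the first single point, from B3LYP-D3(BJ)/def2-SVP to B3LYP/6-31G(d)//B3LYP-D3(BJ)/def2-SVP the barrier, counted from the separated molecules, rises by 3.9 kcal/mol; both barriers are in electronic energy in the gas phase. For the second, from B3LYP-D3(BJ)/def2-SVP to M06-2X/6-31G(d)//B3LYP-D3(BJ)/def2-SVP the barrier, counted from the separated molecules, rises by 3.3 kcal/mol; both barriers are in electronic energy in the gas phase. For the third, from B3LYP-D3(BJ)/def2-SVP to M06-2X/def2-TZVP//B3LYP-D3(BJ)/def2-SVP the barrier, counted from the separated molecules, rises by 6.7 kcal/mol; both barriers are in electronic energy in the gas phase. For the fourth, from B3LYP-D3(BJ)/def2-SVP to ωB97X-D/def2-SVP//B3LYP-D3(BJ)/def2-SVP the barrier, counted from the separated molecules, rises by 3.7 kcal/mol; both barriers are in electronic energy in the gas phase. For the fifth, from B3LYP-D3(BJ)/def2-SVP to ωB97X-D/def2-TZVP//B3LYP-D3(BJ)/def2-SVP the barrier, counted from the separated molecules, rises by 6.6 kcal/mol; both barriers are in electronic energy in the gas phase.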